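A: Here is the step as drawn: `C1[C@@H]([C@@H](C)O[C@H]([C@H]1C)C/C=C(/C=C/[C@@H]1[C@@H:7]([C@@]2(OC2)C[C@@](C)(O)O1)O)C)NC(=O)/C=C\[C@@H](OC(=O)C)C.[O:9][N:8]1C(=O)c2ccccc2C1=O>>[C@@H]1(/C=C/C(C)=C/C[C@@H]2O[C@@H]([C@@H](NC(=O)/C=C\[C@@H](OC(=O)C)C)C[C@@H]2C)C)[C:7]([C@]2(C[C@@](O1)(C)O)OC2)O.c1cccc2c1C([N:8](C2=O)[OH:9])=O`.

B: Where do I look in that long substrate?

A: At the six-membered ring that holds one oxygen. C7 belongs to that ring, bonded to the spiro carbon of the epoxide and to the ring carbon carrying the unsaturated side chain. It also bears a hydroxyl group and H7. On the other partner, O9 is bonded to N8 of the phthalimide oxyl.

B: And what changes?

A: C7-H7 breaks and H7-O9 forms.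

A: The drawing shows a hydrogen atom transfer to the phthalimide N-oxyl radical.

B: What could someone reason from the drawing alone?

A: The forecaster had the drawings, the changing bonds, the method and the questions, but no number. The forecaster reasoned that the hydroxyl group on C7 would help this transfer by stabilising the developing radical. It expected the neighbouring epoxide carbon to work against that by inductive withdrawal.

B: What about the lengths?

A: The forecaster judged that the carbon-hydrogen bond being broken would be slightly stronger than the oxygen-hydrogen bond formed. The forecaster expected H7 to lie a little closer to O9 than to C7 at the transition state.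

B: And the barrier?

A: The forecaster thought the partners would lose some of their mutual binding when the radical reorients toward H7. It reasoned that this loss would raise the barrier.

B: Now the calculation, beginning with C7-H7.

A: The calculation returns a C7-H7 length of 1.09 Å at the start of the path and C7-H7 measuring 1.30 Å in the transition structure. The guess of 1.31 Å for C7-H7 turned out 0.01 Å too long.

B: Then H7-O9?

A: The optimised structures carry H7-O9 measuring 1.24 Å in the transition structure and H7-O9 measuring 0.98 Å in the path's last minimum. The blind guess of 1.21 Å for H7-O9 at the saddle turned out 0.03 Å too short.

B: N8-O9 belongs to the radical's side. What does the calculation hold there?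

A: The computed structures carry N8-O9 measuring 1.25 Å at the path's start, N8-O9 measuring 1.32 Å at the saddle and N8-O9 measuring 1.36 Å in the path's last minimum.

B: On to the energies.

A: For those, barriers count from the two partners' complex, in gas-phase electronic energy. Structures and energies were taken from the neural network potential OrbMol v2. The potential was fitted to ωB97M-V/def2-TZVPD. A small network taught on like steps at the potential's target DFT level adjusted the electronic energies and left the geometries unchanged.

B: How do products and reactants compare?

A: This step carries a reaction energy of 10.7 kcal/mol between the path's two minima, with the products together as one complex.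

B: And how high is the barrier itself?

A: The transfer of H7 to O9 faces a 21.2 kcal/mol barrier. The blind forecast of 15.0 kcal/mol for the barrier came out 6.2 kcal/mol too low. A single conformer and arrangement of the partners was followed, and a lower one is not ruled out. Zero-point energy is missing from the electronic energies, while a hydrogen moves in this step. Not drawn is a hydrogen bond at all three points, from a hydroxyl hydrogen that stays on its atom to a carbonyl oxygen (two bonds from N8).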